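In `COc1ccc([C:1]2=[CH:5][C@H:8]3[O:6][C:10](=O)[C@:9]2(Cl)[CH:3]=[CH:4]3)cc1>>O=[C:10]=[O:6].COc1ccc(-[c:1]2[c:9](Cl)[cH:3][cH:4][cH:8][cH:5]2)cc1` the bonds C9-C10 and C8-O6 break, and no bond forms between atoms that were apart. The starting material is a single molecule, and the reaction runs on it alone. A closed chain of carbons runs from C1 to C5, C8, C4, C3, C9 and back to C1, with one double bond at C1-C5 and another at C3-C4. C8 and C9 lie opposite each other in this ring, and a second link joins them: O6 sits on C8, C10 sits on C9, and O6 and C10 are bonded to each other. C10 carries a doubly bonded oxygen as well, and that link is a cyclic ester. C9 carries a chlorine atom and has no hydrogen. Its neighbour C1 carries a para-methoxyphenyl group, a benzene ring with a methoxy group opposite the point of attachment. C5, C8, C3 and C4 each carry one hydrogen. When the two bonds go, C10 and O6 leave as carbon dioxide, and O6-C10 rises to a double bond. The carbon ring becomes a benzene ring, in which C8 bears its hydrogen and C9 its chlorine, with no oxygen or carbonyl carbon attached.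

30 reactions that we have computed ourselves make up a card (the numbers of one class's reactions, counted together) of this reaction's class: each is, as drawn, a retro-Diels-Alder loss of carbon dioxide from the bicyclic adduct of a 2-pyrone and an alkyne; without exception they start from the adduct of a 2-pyrone with one group at position 3, and a terminal alkyne; their size: 16 to 22 non-hydrogen atoms in all. All energies here are electronic, at ωB97M-V/def2-TZVP//B3LYP-D3(BJ)/def2-SVP in the gas phase, and a barrier is measured from the minimum at the reactant end of the path. The card's barriers have a median of 18.9 kcal/mol; eight of ten lie between 17.3 kcal/mol and 20.0 kcal/mol. For a member left out, the estimate by the others' median lies 0.7 kcal/mol from its calculated barrier on the mean; it comes within two kcal/mol for 97% of the members. The estimate for this reaction is 18.9 kcal/mol: the median of the members beside it. This reaction's calculated barrier is 17.5 kcal/mol. Against the card's middle eight tenths this barrier lies inside the span. At 1.4 kcal/mol too high, the estimate's miss is larger than the card's mean error of 0.7 kcal/mol. At the saddle point, eight of ten of the card's reactions show C9-C10 at 1.76 Å to 1.84 Å; estimate 1.79 Å, calculation 1.77 Å; eight of ten of the card's reactions show C8-O6 at 1.86 Å to 1.92 Å; estimate 1.90 Å, calculation 1.90 Å.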